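`O[CH:1]=[O:7].C[CH:3]([OH:8])[CH:9](C)C`

The bonds to be made and broken run between the named atoms C1, C3, C9, O7, O8 and H8 of `O[CH:1]=[O:7].C[CH:3]([OH:8])[CH:9](C)C>>C[CH:3]=[O:8].C[CH:9](C)[CH:1](O)[OH:7]`. In this step, as in every member of its class, a carbon-carbon bond forms, a hydrogen-oxygen bond forms, a carbon-carbon bond breaks, a hydrogen-oxygen bond breaks, a carbon-oxygen single bond becomes a double bond and a carbon-oxygen double bond becomes a single bond; the members are steps that start from two molecules, all from a public data set and recomputed here. The sorting looks at the changing bonds and at which of them share an atom, at nothing beyond in the molecules; the members hold up to 10 non-hydrogen atoms. Both molecules are neutral as drawn. Formic acid supplies C1, a carbonyl carbon that bears a hydrogen, a hydroxyl group and the doubly bonded O7. The partner is a secondary alcohol: C3 bears a methyl group, a hydrogen, the hydroxyl oxygen O8 with its hydrogen H8, and C9. C9 carries two methyl groups and a hydrogen, which makes it the branching carbon of an isopropyl group. That isopropyl group changes partner: C9-C3 breaks and C1-C9 forms. In the same step the hydroxyl hydrogen H8 passes from O8 to O7: H8-O8 breaks and O7-H8 forms. C3-O8 rises to a double bond and C1-O7 drops to a single bond. At the saddle point the reacting atoms C1, O7, H8, O8, C3 and C9 form a ring of six atoms. In the products, C3 bears a methyl group, a hydrogen and the doubly bonded O8, as acetaldehyde `C[CH:3]=[O:8]`. C1 now bears the isopropyl group, a hydrogen and two hydroxyl groups, one of them O7 with the former H8, as the geminal diol `CC(C)C(O)O`. Both barriers are electronic energies in the gas phase, counted from the separated molecules, on geometries from B3LYP-D3(BJ)/def2-SVP. This step's barrier is 66.2 kcal/mol at B3LYP-D3(BJ)/def2-SVP and 77.2 kcal/mol at ωB97M-V/def2-TZVP: it moves by +11.0 kcal/mol. The 119 steps of its class computed alike show +9.9 kcal/mol in the median for that change, eight of ten between +7.4 kcal/mol and +12.7 kcal/mol: this step lies inside that span. Take the barrier at B3LYP-D3(BJ)/def2-SVP of a next step computed alike and add the median of its class; the barrier at ωB97M-V/def2-TZVP should lie within 2.8 kcal/mol of that: in the class itself that held for eight of ten or more of the steps. If nothing is added, this step's barrier at B3LYP-D3(BJ)/def2-SVP is 11.0 kcal/mol off the one at ωB97M-V/def2-TZVP; with the median added the sum reads 76.1 kcal/mol and misses by 1.1 kcal/mol: within the allowance. This step is one of the 119 steps counted.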